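Which bonds change when this nitrile oxide meets this imine, and how high is the barrier?

Start with the ring of five reacting atoms at the saddle point, the ring in which every bond change takes place, and find it in this reaction: `Br[C:2]#[N+:8][O-:9].N#CC/[N:4]=[CH:7]/c1ccccc1>>N#CC[N:4]1[C:2](Br)=[N:8][O:9][C@H:7]1c1ccccc1`. As drawn, from left to right, this step is a 1,3-dipolar cycloaddition of a nitrile oxide to an imine.

The five atoms are C2, N8 and O9 from the nitrile oxide, and N4 and C7 from the imine. The nitrile oxide is a short chain: a bromine on C2, C2 joined by a triple bond to N8, and N8 joined by a single bond to O9. N8 carries a formal positive charge and O9 a formal negative charge. The bromine is the one substituent on the carbon end, and the oxygen end bears nothing further.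

The imine has its double bond between N4 and C7. N4 bears a cyanomethyl group, a methylene carbon carrying a cyano group. C7 bears one hydrogen and a phenyl group. The cyano group and the phenyl group stay as drawn on both sides of the reaction.

Two bonds form, and none breaks. C2 joins N4 in the new bond C2-N4, and O9 joins C7 in the new bond O9-C7. In the same step, N4-C7 drops to a single bond, and C2-N8 changes from the triple bond of the nitrile oxide to a double bond.

The product holds a new ring of five atoms, running N4, C2, N8, O9, C7, and it carries no formal charges. In that ring C2 bears the bromine, N4 the cyanomethyl group, and C7, now a stereocentre, the hydrogen and the phenyl group.

Counted from the separated molecules; in this class two molecules meet at the saddle point; all at B3LYP-D3(BJ)/def2-SVP in the gas phase, the geometries and harmonic frequencies too. The energy that vibrations keep at absolute zero, the zero-point energy, differs between starting point and saddle point: that difference is added. The barrier goes from 5.3 kcal/mol in electronic energy to 5.8 kcal/mol with zero-point energy: by +0.5 kcal/mol. Over 57 counted reactions of the class: a median of +0.8 kcal/mol, +0.5 kcal/mol to +1.4 kcal/mol for four in five. What to try on a further reaction of the class: add 0.8 kcal/mol, allow a margin of 0.6 kcal/mol; at least four cases in five stayed inside that. Here: 5.3 kcal/mol plus 0.8 kcal/mol makes 6.1 kcal/mol, against 5.8 kcal/mol computed: 0.3 kcal/mol apart, inside the margin.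

How often such an estimate holds was counted on some computed cases of the class; for further cases it may hold less often.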